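Read as drawn, the reaction `COC(=O)[c:2]1oc(=O)[cH:1][cH:9][cH:5]1.CC(=O)[C:6]#[CH:4]>>COC(=O)[C@@:2]12OC(=O)[C@@H:1]([CH:9]=[CH:5]1)[C:6](C(C)=O)=[CH:4]2` has a methyl ester group on C2 of the ring and an acetyl group on C6 of the alkyne. The step drawn here, read from left to right, is a Diels-Alder reaction of a 2-pyrone with an alkyne.

The pyrone `COC(=O)[c:2]1[cH:5][cH:9][cH:1]c(=O)o1` is a six-membered ring of five carbons and one oxygen. The ring oxygen is bonded to C2 and to a lactone carbonyl carbon, and that carbonyl carbon is bonded to C1. From C1 the ring continues through C9 and C5 back to C2. C1, C9 and C5 each carry one hydrogen, while C2 carries the ester group and stands next to the ring oxygen. C1 stands next to the lactone carbonyl carbon. The alkyne `[CH:4]#[C:6]C(C)=O` has the ketone carbon of its acetyl group bonded directly to C6, and C4 is its terminal carbon, with one hydrogen.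

Two bonds form. C1-C6 joins the ring carbon beside the lactone carbonyl to the acetyl-bearing alkyne carbon, and C2-C4 joins the ester-bearing ring carbon to the terminal alkyne carbon. C9-C5 rises to a double bond. C1-C9 drops to a single bond, and so does C5-C2. C6-C4, drawn triple in the alkyne, drops to a double bond. No bond breaks as drawn.

In the product `COC(=O)[C@:2]12[CH:5]=[CH:9][C@H:1](C(=O)O1)[C:6](C(C)=O)=[CH:4]2`, C1 and C2 are ring-junction carbons joined by three two-atom bridges: the lactone unit, the C9-C5 alkene and the C6-C4 alkene. C2 now bears four non-hydrogen neighbours, and C1 bears three along with its hydrogen.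

Counted from the separated molecules; in this class two molecules meet at the saddle point; all at B3LYP-D3(BJ)/def2-SVP in the gas phase, the geometries and harmonic frequencies too. Zero-point energy is what a molecule's vibrations keep at absolute zero; a barrier takes in its change from starting point to saddle point. In electronic energy 14.4 kcal/mol, with zero-point energy 15.1 kcal/mol: this reaction's correction comes to +0.7 kcal/mol. 157 reactions of the class are counted: their median correction is +0.7 kcal/mol, and four of five run from +0.5 kcal/mol to +1.0 kcal/mol. Adding 0.7 kcal/mol to the electronic barrier of each of these reactions gave the one with zero-point energy to within 0.3 kcal/mol in at least four cases in five: the margin to keep. For this reaction the sum is 15.1 kcal/mol, the computed barrier 15.1 kcal/mol: a gap of 0.0 kcal/mol, inside the margin.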